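`COC(=O)[C@@H]1[C@@H](N(C)C)[C@H:4]2[CH:8]=[CH:3][C@@H:9]1[N:2]=[N:1]2`

Start with what sits on and next to the reacting carbons. C4 carries N1 and stands next to the ring carbon that bears the dimethylamino group. C9 carries N2 and stands next to the ring carbon that bears the ester group. N1 and N2 are joined by a double bond and bridge the ring between C4 and C9, and on the other side C8 and C3 link the same two carbons through a double bond.

The reaction as drawn is `COC(=O)[C@@H]1[C@@H](N(C)C)[C@H:4]2[CH:8]=[CH:3][C@@H:9]1[N:2]=[N:1]2>>COC(=O)[C@@H]1[C@@H](N(C)C)[CH:4]=[CH:8][CH:3]=[CH:9]1.[N:2]#[N:1]`.

The step drawn here, read from left to right, is a retro-Diels-Alder loss of dinitrogen from the bicyclic adduct of an azine and an alkene.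

C9-N2 and N1-C4 break. In the drawing, C8-C3 drops to a single bond, C9-C3 and C4-C8 rise to double bonds, and N2-N1 rises to a triple bond. The carbon ring that remains has six members and two double bonds.

The forecaster reasoned that the strong triple bond of dinitrogen would drive the step hard and that the transition state should come early. The forecaster expected that same strong bond and the conjugation gained in the ring to keep the barrier down for a bond-breaking step. The forecaster mistakenly held that the dimethylamino group should push electron density toward C4 during the loosening of N1-C4, though the saturated carbon between them blocks conjugation and the group is inductively withdrawing. On that premise, the ester group next to C9 should offer less help, and the forecaster inferred that N1-C4 would lengthen ahead of C9-N2. A single transition state and no intermediate were expected, on a path in one stage.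

Now the calculation. In what follows, barriers are counted from the minimum at the reactant end of the path; unless something else is named they are given in electronic energy, in the gas phase, at B3LYP-D3(BJ)/def2-SVP. Throughout, the bond orders are of Wiberg's kind, in the IAO basis and the charges are IAO charges.

Where does the transition state lie? The transition state lies at 23% of the stretch of the path in which the bonds change. The bonds to look at are C9-N2 and N1-C4: 23% into the stretch of the path in which the bonds change, the electronic energy at B3LYP-D3(BJ)/def2-SVP in the gas phase stands at 5.7 kcal/mol above the minimum at the reactant end of the path; C9-N2 is 1.83 Å long (bond order 0.59), N1-C4 is 1.80 Å long (0.61). At the transition state, C9-N2 and N1-C4 are about equally far along. The blind forecast that the transition state would be early holds: the two breaking bonds have made 35% of their change in bond order at the transition state, on average: by that measure (under 40% early, over 60% late) it is early; where it lies on the way, in per cent of the stretch, is another measure.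

The climb comes out as a barrier in electronic energy above the minimum at the reactant end of the path at ωB97M-V/def2-TZVP//B3LYP-D3(BJ)/def2-SVP in the gas phase that comes to 8.8 kcal/mol. Beside it stands a barrier in electronic energy above the minimum at the reactant end of the path at B3LYP-D3(BJ)/def2-SVP in the gas phase that comes to 5.7 kcal/mol. The blind forecast of 22.0 kcal/mol for the barrier in electronic energy above the minimum at the reactant end of the path at B3LYP-D3(BJ)/def2-SVP in the gas phase came out 16.3 kcal/mol too high.

Do C9-N2 and N1-C4 change one after the other, or together? The blind forecast that N1-C4 would change before C9-N2 along the path does not hold: along the path C9-N2 and N1-C4 change together. C9-N2 is half changed at 33% of the stretch of the path in which the bonds change; N1-C4 is half changed at 34% of that stretch.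

Now look again at C9-N2 and N1-C4: 77% into the stretch of the path in which the bonds change, the electronic energy at B3LYP-D3(BJ)/def2-SVP in the gas phase stands at 18.7 kcal/mol below the minimum at the reactant end of the path; C9-N2 is 2.37 Å long (bond order 0.09), N1-C4 is 2.32 Å long (0.10). At 77% of that stretch the path is not yet at its end: the energy there lies 20.3 kcal/mol above the minimum at the product end of the path. The calculation gives a -39.0 kcal/mol reaction energy in electronic energy between the minima at the two ends of the path at B3LYP-D3(BJ)/def2-SVP in the gas phase.

How many stages does the path have? The blind forecast that the path would run in one stage holds: the path runs in one stage.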